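Question: for the loss of a hydrogen molecule from `[CH:6]1=[CH:4][CH2:5]OCC[CH2:8]1`, how high is the barrier, and how does that number move when the level of theory is changed while the structures are kept?

Answer. Two bonds to hydrogen break, C5-H5 and C8-H8, and one new bond forms, H5-H8. The labelled reaction is `C1C[CH2:8][CH:6]=[CH:4][CH2:5]O1>>C1C[CH:8]=[CH:6][CH:4]=[CH:5]O1.[H][H]`. In the reactant `C1C[CH2:8][CH:6]=[CH:4][CH2:5]O1`, C5 is the ring carbon next to the oxygen atom, and it carries H5. C8 stands on the other side of the double bond C4-C6, and it carries H8. So the two hydrogen atoms that leave sit on the two carbon atoms flanking the double bond. Once they are gone, the carbon chain has to be redrawn. C5-C4 rises to a double bond, C4-C6 drops to a single bond, and C6-C8 rises to a double bond. The products are the ring diene `[CH:6]1=[CH:8]CCO[CH:5]=[CH:4]1` and the hydrogen molecule `[H][H]`. At the saddle point the reacting atoms H5, C5, C4, C6, C8 and H8 form a ring of six atoms.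

The saddle point and the minima on both sides of it were optimised once. Every other level enters as a single point on those structures. Before any energy is named, the convention: the level is B3LYP-D3(BJ)/def2-SVP in the gas phase and the energies are given in electronic energy, unless something else is named; a barrier is counted from the minimum at the reactant end of the path.

How high is the climb at the level that gave the structures? The calculation gives a barrier of 56.9 kcal/mol in electronic energy above the minimum at the reactant end of the path at B3LYP-D3(BJ)/def2-SVP in the gas phase. What does the step cost from end to end? Here the calculation gives a reaction energy in electronic energy between the minima at the two ends of the path at B3LYP-D3(BJ)/def2-SVP in the gas phase that comes to 22.1 kcal/mol.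

Which number comes out when the dispersion correction is left off and the basis set stays as it is? For the barrier the calculation gives a barrier of 59.6 kcal/mol in electronic energy above the minimum at the reactant end of the path at B3LYP/def2-SVP//B3LYP-D3(BJ)/def2-SVP in the gas phase. As for the shift, in electronic energy in the gas phase, the change from B3LYP-D3(BJ)/def2-SVP to B3LYP/def2-SVP//B3LYP-D3(BJ)/def2-SVP raises the barrier, counted from the minimum at the reactant end of the path, by 2.8 kcal/mol. From end to end the calculation gives a reaction energy in electronic energy between the minima at the two ends of the path at B3LYP/def2-SVP//B3LYP-D3(BJ)/def2-SVP in the gas phase that comes to 21.9 kcal/mol.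

What does the third level say, whose name differs in both parts? For the barrier the calculation gives a barrier of 63.9 kcal/mol in electronic energy above the minimum at the reactant end of the path at ωB97M-V/def2-TZVP//B3LYP-D3(BJ)/def2-SVP in the gas phase. From end to end it gives a reaction energy in electronic energy between the minima at the two ends of the path at ωB97M-V/def2-TZVP//B3LYP-D3(BJ)/def2-SVP in the gas phase that comes to 25.0 kcal/mol. As for the shift of the barrier, in electronic energy in the gas phase, the change from B3LYP-D3(BJ)/def2-SVP to ωB97M-V/def2-TZVP//B3LYP-D3(BJ)/def2-SVP raises the barrier, counted from the minimum at the reactant end of the path, by 7.0 kcal/mol.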